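In `CC(=O)N(C)c1ccc([C:7]2=[CH:10][C:8](=[O:2])[C:5](=[O:9])[O:1]2)cc1>>CC(=O)N(C)c1ccc([C:7]([CH:10]=[C:8]=[O:2])=[O:1])cc1.[C-:5]#[O+:9]`, the bonds to be broken are O1-C5 and C5-C8, and what has to be made is added bonding between atoms already joined, in O1-C7, C5-O9 and C8-C10. As drawn, from left to right, this step is a loss of carbon monoxide from a furan-2,3-dione to an alpha-oxoketene.

The reactant `CC(=O)N(C)c1ccc([C:7]2=[CH:10][C:8](=[O:2])[C:5](=[O:9])[O:1]2)cc1` holds a five-membered ring of four carbons and one oxygen, running C7, C10, C8, C5, O1 and back to C7. O1 is the ring oxygen, bonded to C5 and to C7. C5 and C8 are both carbonyl carbons, bonded to each other: C5 carries O9 and C8 carries O2. C10 carries the one hydrogen of the ring and is joined to C7 by the carbon-carbon double bond of the ring. C7 bears the only substituent on the ring, a benzene ring. At the para position of that benzene ring stands an amide nitrogen, which carries a methyl group and an acetyl group. None of the bonds of this substituent changes in the step.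

The five-membered ring opens at O1-C5, and C5-C8 breaks as well. C5 is then bonded to O9 alone, and C5-O9 rises to a triple bond in the separate molecule `[C-]#[O+]`. O1 stays on C7, and O1-C7 rises to a double bond. C10-C7 drops to a single bond, and C8-C10 rises to a double bond. C8-O2 is drawn as a double bond on both sides. What is new in `CC(=O)N(C)c1ccc([C:7](=[O:1])[CH:10]=[C:8]=[O:2])cc1` is an open chain in place of the ring, with a ketone at C7 and a ketene unit at C10 and C8, where C8 now bears two double bonds, to C10 and to O2.

In this class one molecule passes through the saddle point; level, geometries and harmonic frequencies: B3LYP-D3(BJ)/def2-SVP, gas phase; both barriers count from the reactant at its lowest located minimum. Vibrations keep half a quantum each even at absolute zero: the zero-point energy; its change on the way to the saddle point goes into the barrier. This reaction's barrier: 28.5 kcal/mol in electronic energy, 25.6 kcal/mol with zero-point energy; the correction is -2.9 kcal/mol. In the 313 reactions counted for this class the median correction is -2.8 kcal/mol, four in five from -3.0 kcal/mol to -2.5 kcal/mol. What to try on a further reaction of the class: take off 2.8 kcal/mol, allow a margin of 0.3 kcal/mol; at least four cases in five stayed inside that. Here: 25.7 kcal/mol with the median correction, 25.6 kcal/mol by the calculation: 0.1 kcal/mol apart, inside the margin.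

How often such an estimate holds was counted on some computed cases of the class; for further cases it may hold less often.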